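What the forecaster could see was the drawing of the reactants and the product, with the bonds that change marked; what it could not see was any number from the calculation. The drawing is this: `c1([CH:5]=[O:8])c(cccc1O)OCc1ccc(C(=O)OC)cn1.[OH:2][C:10](=O)[C@H]1[N:3](CCC1)/[CH:1]=[CH:6]/C>>c1([C@H:5]([OH:8])[C@H:6](/[CH:1]=[N+:3]2/CCC[C@H]2[C:10](=O)[O-:2])C)c(cccc1OCc1ccc(cn1)C(OC)=O)O`

The step is an addition of a proline enamine to an aldehyde.

The substrate is an aldehyde: C5 bears O8 and sits on a benzene ring, with a hydroxyl group on one neighbouring ring carbon and an ether oxygen on the other. In the propanal proline enamine, C6 carries a methyl group and is double-bonded to C1, C1 is bonded to N3, and the acid group of the proline ring holds O2 and H2. Two bonds form, C5-C6 and O8-H2, and one breaks, H2-O2. As drawn, C1-C6 becomes single, N3-C1 rises to a double bond, and C5-O8 turns into a single bond.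

The forecaster pictured C6 attacking C5 with the acid passing H2 from O2 to O8. It judged the aldehyde a deactivated partner since the two groups beside the carbonyl should donate electron density into it. The forecaster thought a weak contact from the ring hydroxyl to O8 would give some extra activation. It reasoned that this contact and the one from the acid would stabilise the reactants too. The forecaster thought the groups beside C5 would add some cost at that carbon. It therefore expected a barrier somewhat above that of a simple aromatic aldehyde.

On the geometry, the forecaster assumed that a deactivated aldehyde would push C5-C6 in the transition structure to a slightly shorter value. The forecaster reasoned that O8 would be strongly basic once carbon-carbon bonding had begun. H2 should therefore sit closer to O8 than to O2. It expected O8-H2 to be longer than a finished hydroxyl bond.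

The coordinates and energies come from a neural network potential named OrbMol v2. Barriers start from the two partners' complex, as gas-phase electronic energy.

How high is the step? The calculation gives a barrier that comes to 16.6 kcal/mol. The blind forecast of 14.0 kcal/mol for the barrier lay 2.6 kcal/mol too low. Beside it stands a reaction energy that comes to 1.6 kcal/mol between the path's two minima. Just one starting arrangement and conformer of the partners was followed.

Now the structure at the transition state. The Wiberg bond orders come from GFN2-xTB. The three bonds that form or break carry a C5-C6 bond order of 0.46 at the saddle, an O8-H2 bond order of 0.28 and an H2-O2 bond order of 0.56. Within the enamine unit the structure has a C1-C6 bond order of 1.33 and an N3-C1 bond order of 1.44. The two carbon-oxygen bonds show a C5-O8 bond order of 1.35 and an O2-C10 bond order of 1.29.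

Then the distances. For the carbon-carbon bond the calculation finds C5-C6 of length 1.57 Å at the path's end and a C5-C6 distance of 1.92 Å at the saddle. The guess of 1.95 Å for C5-C6 proved 0.03 Å too long. On the acid side the optimised structures show H2-O2 of length 0.98 Å at the start of the path and an H2-O2 distance of 1.09 Å in the transition state. On the aldehyde oxygen they show O8-H2 at 0.99 Å at the end of the path and an O8-H2 distance of 1.33 Å in the transition structure. The guess of 1.20 Å for O8-H2 ended up 0.13 Å too short. The guess that H2 would sit closer to O8 did not hold: at the saddle it is still closer to O2. The potential was built to copy ωB97M-V/def2-TZVPD. A fit to DFT on related steps lowered the energy of the saddle point by three tenths of a kcal/mol. The electronic energies hold no zero-point energy, while a hydrogen moves in this step.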